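Look at what is drawn and trust nothing else: `C/[C:4]([CH3:1])=[C:9](\c1ccco1)[CH:8]=[O:5]>>C[C:4](=[CH2:1])/[C:9](c1ccco1)=[CH:8]\[OH:5]`. C4 carries two methyl groups, and one of them is C1 with its hydrogen H1. C9, the other end of the carbon-carbon double bond, carries a furan ring and the aldehyde carbon C8. C8 is double-bonded to O5. So H1 and O5 sit on groups attached to the two ends of that double bond. The new bond H1-O5 forms and H1-C1 breaks; C1-C4 rises to a double bond, C4-C9 drops to a single bond, C9-C8 rises to a double bond, and C8-O5 drops to a single bond.

The step drawn here, read from left to right, is a [1,5] sigmatropic shift of hydrogen from a methyl group, cis to the carbonyl group, to the oxygen of an enone or enal, giving a dienol.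

What should one make of this from the structures alone? The step would trade a carbonyl double bond for a weaker carbon-carbon double bond and a hydroxyl group. The forecaster reasoned that such a trade would make the step uphill and would place the transition state late. It reasoned that H1 would travel between two atoms held close by the cycle, and it concluded that H1-C1 and H1-O5 should change together. The path was thought to run in one stage with no intermediate. The forecaster argued that the strength of the methyl carbon-hydrogen bond would fix the height of the barrier.

Now the calculation, on stated terms: unless something else is named, barriers are counted from the minimum at the reactant end of the path and given in electronic energy, in the gas phase, at B3LYP-D3(BJ)/def2-SVP. Bond orders are Wiberg bond orders in the IAO basis.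

Where on the path does the transition state stand? 43% of the stretch of the path in which the bonds change lies before the transition state. And how high is it? The calculation gives a barrier that comes to 28.3 kcal/mol above the minimum at the reactant end of the path, in electronic energy at ωB97M-V/def2-TZVP//B3LYP-D3(BJ)/def2-SVP in the gas phase. The level of the geometry gives a barrier that comes to 24.9 kcal/mol above the minimum at the reactant end of the path, in electronic energy at B3LYP-D3(BJ)/def2-SVP in the gas phase. The blind forecast of 33.0 kcal/mol for the barrier in electronic energy above the minimum at the reactant end of the path at B3LYP-D3(BJ)/def2-SVP in the gas phase proved 8.1 kcal/mol too high.

Is H1 really shared at that summit, or does one of its two bonds run ahead? At the transition state, H1-C1 and H1-O5 are about equally far along. Taking the bonds one at a time, H1-O5 has made half of its change by 43% of the stretch of the path in which the bonds change. H1-C1 has made half of its change by 41% of that stretch. On the sequence of the two, the blind forecast that the two bonds would change together along the path is left without a verdict here.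

Where does the transition state stand between the two ends, judged by H1-C1 and H1-O5? The blind forecast that the transition state would be late does not hold: early or late is judged here by the bond orders: on average the two forming and breaking bonds have come 53% of their way at the transition state (early under 40%, late over 60%), which makes it central; the place on the way, in per cent of the stretch, is a second measure.

Does an intermediate hide along the way? The blind forecast that the path would run in one stage holds: the path runs in one stage.

Follow H1 between C1 and O5 once more: at 51% of the stretch of the path in which the bonds change, the electronic energy at B3LYP-D3(BJ)/def2-SVP in the gas phase is 22.4 kcal/mol above the minimum at the reactant end of the path, with H1-O5 at 1.11 Å (bond order 0.58), H1-C1 at 1.52 Å (0.26). Then the same pair, H1-O5 and H1-C1: at 100% of that stretch the energy is 11.7 kcal/mol, with H1-O5 at 0.98 Å (bond order 0.77), H1-C1 at 1.93 Å (0.06).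

From the point at 100% of that stretch the energy has 3.8 kcal/mol yet to fall to the minimum at the product end of the path. The step has a reaction energy that comes to 7.9 kcal/mol between the minima at the two ends of the path, in electronic energy at B3LYP-D3(BJ)/def2-SVP in the gas phase.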